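How high is the barrier when this ring closes, and how far does the figure differ from one setting of the calculation to the next?

Begin with the ring of atoms in which the bonds change, and read it from the reaction as drawn: `CC(=O)[C:6]#[N+:7][N-:1]C.[CH:2]#[CH:4]>>CC(=O)[c:6]1[n:7][n:1](C)[cH:4][cH:2]1`. At the transition state the reacting atoms form a ring of five: C6, N7, N1, C4 and C2. Let us walk round it, one partner at a time. The partner `C[N-:1][N+:7]#[C:6]C(C)=O` supplies three of the five atoms. C6 carries the acetyl group and is joined by a triple bond to N7. N7 bears the formal positive charge, and its neighbour N1 bears the formal negative charge along with a methyl group. This partner therefore offers a chain of three atoms with C6 and N1 as its two ends. The partner `[CH:2]#[CH:4]` supplies the other two atoms, C2 and C4, each with one hydrogen, joined to each other by a triple bond. The two carbons of this partner are alike as drawn, so the two ways of pairing them with the chain ends lead to one and the same product.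

Now the bonds. C6-C2 forms at one end of the chain and N1-C4 forms at the other, and with these two new bonds a ring closes. The product `CC(=O)[c:6]1[cH:2][cH:4][n:1](C)[n:7]1` has a five-membered ring as drawn, with N7 and N1 adjacent in it. The acetyl group stays on C6, the methyl group stays on N1, and C2 and C4 each keep their hydrogen. The triple bonds C6-N7 and C2-C4 of the reactants stand as ring bonds in the product, and the formal charges are gone from the drawing. Nothing leaves: every atom of both partners stands in the product.

So what does it cost to reach that arrangement of five atoms?

Energies are electronic, at B3LYP-D3(BJ)/def2-SVP; the barrier is counted from the complex of the two partners; each number in a solvent rests on single points at the gas-phase geometries and is set against the gas phase; 0.5 kcal/mol or less counts as about the same. The calculation gives a barrier of 6.7 kcal/mol in the gas phase for closing this ring. In acetonitrile the conductor-like model raises the barrier by 2.3 kcal/mol and SMD raises it by 2.4 kcal/mol. In toluene the conductor-like model raises the barrier by 1.3 kcal/mol and SMD raises it by 1.0 kcal/mol. Acetonitrile leaves the barrier 1.0 kcal/mol above where toluene leaves it, both in the conductor-like model. The charges are IAO charges. As drawn, the labelled atoms are C6, N7 and N1 of the chain and C2 and C4 of the other partner; at them C6-C2 and N1-C4 form, while N7-N1, C6-N7 and C2-C4 lose bond order. Signs aside, the labelled atoms bear 0.21 e less charge at the transition state than at the reactant end of the path. In every 100 steps computed alike whose labelled atoms bear over 0.10 e less charge, signs aside, at the transition state, acetonitrile in the conductor-like model lowers the barrier in 30, raises it in 35 and leaves it about the same in 35: this step belongs to the 35 with the higher barrier; in SMD acetonitrile raises this step's barrier.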